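Question: given the starting molecule `[H]/N=[CH:4]/[CH:5]([C-:3]=[NH2+:1])[C:7](=C)[CH3:2]` and two computed steps laid end to end, which bonds change in each step, what does each saddle point look like, and what is the energy profile of this chain of steps?

Answer. In step 1 C3-C4 forms and C5-C4 breaks. To see what that leaves behind, read the starting molecule with its labels, `[H]/N=[CH:4]/[CH:5]([C:7](=C)[CH3:2])[C-:3]=[NH2+:1]`. C5 is a carbon with one hydrogen and three carbon neighbours: the imine carbon C4, the carbon C7 of the isopropenyl group, and C3. C7 in turn holds the methyl carbon C2 and a terminal methylene group. C3 has two neighbours, C5 and N1, and bears no hydrogen. It is drawn with a negative formal charge and a double bond to N1, and N1 has two hydrogens and a positive formal charge.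

The product of this step is `[H]/N=C/C(N)=C\C(=C)C`, with labels `[H]/N=[CH:4]/[C:3](=[CH:5]\[C:7](=C)[CH3:2])[NH2:1]`. Here the imine carbon C4 is bonded to C3, the neighbour of the carbon that held it in the reactant. The rest of the drawing has changed with it. Between the two sides of this step, C3-N1 drops to a single bond, and N1 is drawn as an amino group. C3-C5 rises to a double bond. Both formal charges are gone. C5 keeps its hydrogen and its bond to C7. Read from the imine nitrogen to the terminal methylene group, the skeleton shows three double bonds alternating with single bonds, and no ring has opened or closed.

At the saddle point, three of the four atoms whose bonds change, namely C3, C4 and C5, form a ring; the bond from C3 to N1 lies outside it. How far is C4 from each of its two partners in that picture? The optimised structure has C5-C4 at 1.78 Å and C3-C4 at 1.73 Å at the saddle point of step 1. How much bonding does each of these contacts hold? For the bond orders in this answer, charges are IAO charges and bond orders are Wiberg bond orders in the IAO basis, at B3LYP-D3(BJ)/def2-SVP on the data set's geometries. The calculation finds a C5-C4 bond order of 0.57 at the saddle point of step 1 and a C3-C4 bond order of 0.61. Beside them stand a C3-N1 bond order of 1.36 and a C3-C5 bond order of 1.24.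

An atom keeps its label through the whole chain. Among like atoms of a molecule, which one carries a label on is our convention, no finding.

In step 2 C2-C3 forms and C2-C7 breaks. In its reactant the methyl carbon C2 is bonded to C7, C7 is bonded to C5, and C5 holds the double bond to C3. The four atoms C2, C7, C5 and C3 stand in a row in that drawing. The product is `[H]/N=C/C(C)(N)C=C=C`, with labels `[H]/N=[CH:4]/[C:3]([CH:5]=[C:7]=C)([NH2:1])[CH3:2]`. There the methyl carbon C2 is bonded to C3. C3 bears four single bonds: to the imine carbon, to the amino nitrogen, to C2 and to C5. Between the two sides of the second step, C3-C5 drops to a single bond and C7-C5 rises to a double bond. C7 has two neighbours in the product, C5 and the terminal methylene carbon, with a double bond to each: an allene unit. The imine group and the amino group are drawn as in the reactant of this step.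

At the saddle point the reacting atoms form a ring of four atoms, C2, C7, C5 and C3. How far is the methyl carbon from the carbon that holds it in the reactant, and from the one that holds it in the product? In the computed geometry one reads C2-C7 at 2.21 Å and C2-C3 at 2.45 Å at the saddle point of step 2. These two contacts show a C2-C7 bond order of 0.44 and a C2-C3 bond order of 0.29. The two remaining bonds of the ring have a C3-C5 bond order of 1.18 and a C7-C5 bond order of 1.65.

From the first structure to the last, by the labels: C3-C4 and C2-C3 are there at the end and were not at the start; C5-C4 and C2-C7 were there at the start and are not at the end.

How high do the two saddle points stand, and how is each tied to the sides drawn beside it?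

All energies here are electronic energies, without zero-point or thermal corrections, at B3LYP-D3/TZVP in the gas phase; a barrier counts from the molecule before its step, optimised on its own. Energies: the RGD1 data set's own, at B3LYP-D3/TZVP; bond orders and charges: ours, at B3LYP-D3(BJ)/def2-SVP on its geometries; the set tied each saddle point to its reaction by a trained classifier and reports no path followed from any of them at a DFT level. The data set lists steps 1 and 2 in the opposite direction: there the side told here as the reactant is listed as the product, and the barrier told here is counted from the data set's own energies of the saddle point and of that side. Each step is an entry of its own in the data set; we have joined them: one entry's product is the next entry's reactant, and its energies in the two entries agree within 0.05 kcal/mol. Whether a molecule would take this road, the numbers do not say. The profile in kcal/mol, heights counted from the starting molecule: step 1, a barrier of 29.3 to a saddle point at 29.3, product at -39.5; step 2, a barrier of 96.0 to a saddle point at 56.5, product at -19.6.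

One group of statements is about the two products: what surrounds the one in the middle, and where the last one stands. The way on from the product of step 1, 96.0 kcal/mol to get over step 2's saddle point, is higher than the way back, 68.7 kcal/mol to get over step 1's. As for the last structure, this chain ends 19.6 kcal/mol below the starting molecule.

The other group is about the saddle point of the second step and its place on this road. Step 2 has the largest barrier, 96.0 kcal/mol, which is also the largest rise to any later saddle point: judged by electronic energy, it is the slowest step of this chain. On its height: step 2's barrier, 96.0 kcal/mol, is counted from the product of step 1, which lies 39.5 kcal/mol below the starting molecule: so the saddle point of step 2 lies 56.5 kcal/mol above the starting molecule. Measured over both steps, the highest point of this chain is the saddle point of step 2, 56.5 kcal/mol above the starting molecule.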